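`C[C:2]1=[CH:8]CC[CH:7]=[CH:5]1.C[C:9]#[C:3]C#N`

Take the two bonds C8-C3 and C7-C9 and find their atoms in `C[C:2]1=[CH:8]CC[CH:7]=[CH:5]1.C[C:9]#[C:3]C#N>>C[C:2]1=[CH:5][C@@H:7]2CC[C@H:8]1[C:3](C#N)=[C:9]2C`. The step drawn here, read from left to right, is a Diels-Alder reaction with an alkyne as the dienophile.

What do you have on the left? The first molecule is a six-membered carbon ring with two double bonds, C8-C2 and C5-C7, joined through C2-C5. Two methylene groups link C7 and C8, and C2 carries a methyl group. The second molecule is an open-chain alkyne with its triple bond between C3 and C9: C3 carries the cyano group, C9 a methyl group.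

And on the right? You have one bicyclic molecule, `C[C:2]1=[CH:5][C@@H:7]2CC[C@H:8]1[C:3](C#N)=[C:9]2C`. Three bridges of two carbons each join C7 and C8: the two methylene groups, C5 with C2, and C9 with C3. Which ends meet? C8-C3 forms between the cyano-bearing carbon and the neighbour of the methyl-bearing C2, and C7-C9 forms between the other methyl-bearing carbon and the neighbour of C5.

What is gone? No atom leaves its partner: C8-C2 and C5-C7 drop to single bonds, C2-C5 rises to a double bond, and C3-C9 goes from triple to double. In the product, C7 and C8 each bear one hydrogen and are stereocentres.

One set of geometries, optimised at B3LYP-D3(BJ)/def2-SVP, serves both levels; the energies are electronic, in the gas phase; a reaction energy is the difference between the separate, relaxed molecules of the two sides. This step's reaction energy reads -50.0 kcal/mol at M06-2X/def2-TZVP and -54.8 kcal/mol at ωB97M-V/def2-TZVP: a shift of -4.8 kcal/mol. Among the 121 steps counted for this class, shifts run from -5.1 kcal/mol to -3.3 kcal/mol in eight cases of ten, with a median of -4.1 kcal/mol; this step is among those counted and lies inside that span. For a further step in this class, the reaction energy at ωB97M-V/def2-TZVP is estimated as the one at M06-2X/def2-TZVP less 4.1 kcal/mol, with a margin of 1.0 kcal/mol, as far as that span reaches from the median; it is the shift's spread that the margin measures: how near either level comes to the true value is another matter. Applied to this step, the rule turns -50.0 kcal/mol into -54.1 kcal/mol (less 4.1 kcal/mol), where ωB97M-V/def2-TZVP gives -54.8 kcal/mol, a gap of 0.7 kcal/mol, inside the margin.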